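Let us start with what is drawn on the board. The reactant is `CC(=O)[C@@H](C)C#N`, and with its labels it is `C[C:1](=O)[C@@H:5](C)[C:3]#[N:2]`. C5 is a saturated carbon that carries four different things: a hydrogen, a methyl group, the acetyl carbon C1 and the cyano carbon C3. C1 bears its own methyl group and the carbonyl oxygen. C3 is triply bonded to N2, the terminal nitrogen. The product is `C[CH:5]=[C:3]=[N:2][C:1](C)=O`. There the acetyl group sits on nitrogen, and N2, C3 and C5 make a cumulated chain.

So we can list the bonds. N2-C1 forms. C5-C1 breaks. C5-C3 rises to a double bond, and C3-N2 drops to a double bond. The reacting atoms C1, C5, C3 and N2 close a ring of four atoms at the transition state. The acetyl group walks from one end of a three-atom unit to the other.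

What would one expect from the structures alone? A forecaster reasoned that the cyano group is linear, so that N2 should start out remote from C1. It reasoned that C1 would have to loosen from C5 and that only then could N2 swing toward it. The forecaster thought the breaking bond would change ahead of the forming one. The forecaster judged the product to be the poorer partner in stability, and it therefore expected a transition state resembling the product. The forecaster argued that the electrophilic carbonyl carbon could help the migration somewhat, yet it still expected the barrier of a demanding thermal rearrangement. The forecaster held that a detached acyl fragment and its counterpart would recombine at once, so it expected no intermediate.

Now we walk the path, and we need two conventions. For the energies, energies are given in electronic energy at B3LYP-D3(BJ)/def2-SVP in the gas phase, unless something else is named, and a barrier is counted from the minimum at the reactant end of the path. For the bonding, bond orders are Wiberg bond orders in the IAO basis and charges are IAO charges.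

We look at the two bonds to C1 on the way up. 24% into the stretch of the path in which the bonds change, the electronic energy at B3LYP-D3(BJ)/def2-SVP in the gas phase stands at 46.0 kcal/mol above the minimum at the reactant end of the path; N2-C1 is 2.32 Å long (bond order 0.11), C5-C1 is 2.00 Å long (0.58).

Where does the top lie, and how high is it? The calculation gives a barrier of 62.4 kcal/mol in electronic energy above the minimum at the reactant end of the path at B3LYP-D3(BJ)/def2-SVP in the gas phase. On the same geometries the calculation gives a barrier of 65.6 kcal/mol in electronic energy above the minimum at the reactant end of the path at ωB97M-V/def2-TZVP//B3LYP-D3(BJ)/def2-SVP in the gas phase. On the height, the blind forecast of 45.0 kcal/mol for the barrier in electronic energy above the minimum at the reactant end of the path at B3LYP-D3(BJ)/def2-SVP in the gas phase came out 17.4 kcal/mol too low. On the place of the saddle point, the blind forecast that the transition state would be late does not hold: judged by how far the bond changes have come, the transition state is central.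

Do the two bonds to C1 change in turn? On the sequence, the forecast that C5-C1 would change before N2-C1 along the path holds: along the path N2-C1 lags behind C5-C1.

Next we go to the product end and look again at C1 and its two partners. 100% into the stretch of the path in which the bonds change, the electronic energy at B3LYP-D3(BJ)/def2-SVP in the gas phase stands at 30.8 kcal/mol above the minimum at the reactant end of the path; N2-C1 is 1.46 Å long (bond order 0.92), C5-C1 is 2.98 Å long (0.04).

What remains is the shape of the whole path between these ends, and there the blind forecast that the path would run in one stage holds: the path has a single stage.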